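`C[CH2:7][OH:6].C/[N:3]=[CH:8]/c1cccc(F)c1`

Note to self on this step. On the alcohol, C7 carries a methyl group and H7, and it is bonded to O6, which carries H6. On the imine, N3 carries a methyl group and is double-bonded to C8, and C8 carries a hydrogen and one aryl ring with a fluorine meta to the point of attachment.

The reaction as drawn: `C[CH2:7][OH:6].C/[N:3]=[CH:8]/c1cccc(F)c1>>C[CH:7]=[O:6].C[NH:3][CH2:8]c1cccc(F)c1`.

As drawn, from left to right, this step is an uncatalysed transfer of two hydrogens from an alcohol to an imine.

Reading the drawing, H7-C7 and O6-H6 break, while H7-C8 and H6-N3 form. C7-O6 rises to a double bond and C8-N3 drops to a single bond.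

What should this cost? The forecaster pictured one concerted passage through a cyclic arrangement. It pictured H6 moving to N3 as a proton and H7 moving to C8 as a hydride. The alcohol would have to do both jobs itself. The forecaster reasoned that the partial charges in flight would get only weak help from the methyl group on C7 and the aryl ring on C8. It thought the meta fluorine and the methyl group on N3 would leave that picture much the same.

For the overall energy, the forecaster reasoned that turning an alcohol into an aldehyde would cost about what turning an aryl imine into an amine would return. It argued that the conjugation lost between imine and ring would trim the return. It expected the two changes to leave the step on the uphill side of thermoneutral.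

Now the height of the saddle point. Unless something else is named, barriers are counted from the separated molecules and given in electronic energy, in the gas phase, at ωB97M-V/def2-TZVP//B3LYP-D3(BJ)/def2-SVP.

The calculation gives a barrier that comes to 30.5 kcal/mol above the separated molecules, in electronic energy at ωB97M-V/def2-TZVP//B3LYP-D3(BJ)/def2-SVP in the gas phase.

The blind forecast of 36.0 kcal/mol for the barrier in electronic energy above the separated molecules at ωB97M-V/def2-TZVP//B3LYP-D3(BJ)/def2-SVP in the gas phase turned out 5.5 kcal/mol too high.

Next, the other kinds of energy for this same saddle point. Adding the vibrational zero point brings a barrier that comes to 28.6 kcal/mol above the separated molecules, in electronic energy with zero-point energy at ωB97M-V/def2-TZVP//B3LYP-D3(BJ)/def2-SVP in the gas phase. Enthalpy comes with a barrier that comes to 28.0 kcal/mol above the separated molecules, in enthalpy at ωB97M-V/def2-TZVP//B3LYP-D3(BJ)/def2-SVP in the gas phase. The step in free energy has a barrier that comes to 40.3 kcal/mol above the separated molecules, in free energy (harmonic, 1 atm) at ωB97M-V/def2-TZVP//B3LYP-D3(BJ)/def2-SVP in the gas phase.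

The treatment of low modes after Grimme gives each vibration an entropy between that of a harmonic oscillator and that of a free rotor, closer to the rotor the softer the vibration, and it keeps zero-point energy and enthalpy harmonic. With it, the step has a barrier that comes to 41.3 kcal/mol above the separated molecules, in free energy (low modes after Grimme, 1 atm) at ωB97M-V/def2-TZVP//B3LYP-D3(BJ)/def2-SVP in the gas phase.

The standard state is the remaining switch. The harmonic treatment then arrives at a barrier that comes to 38.4 kcal/mol above the separated molecules, in free energy (harmonic, 1 M) at ωB97M-V/def2-TZVP//B3LYP-D3(BJ)/def2-SVP in the gas phase. The treatment of low modes arrives at a barrier that comes to 39.4 kcal/mol above the separated molecules, in free energy (low modes after Grimme, 1 M) at ωB97M-V/def2-TZVP//B3LYP-D3(BJ)/def2-SVP in the gas phase.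

And where does the step lead? The path has a reaction energy of 1.0 kcal/mol between the minima at the two ends of the path, in electronic energy at B3LYP-D3(BJ)/def2-SVP in the gas phase. The path also has a reaction energy of -1.7 kcal/mol between the minima at the two ends of the path, in electronic energy at ωB97M-V/def2-TZVP//B3LYP-D3(BJ)/def2-SVP in the gas phase. The step has a reaction energy of -2.9 kcal/mol between the separate, relaxed molecules of the two sides, in electronic energy at ωB97M-V/def2-TZVP//B3LYP-D3(BJ)/def2-SVP in the gas phase.

The blind forecast of 3.0 kcal/mol for the reaction energy in electronic energy between the separate, relaxed molecules of the two sides at ωB97M-V/def2-TZVP//B3LYP-D3(BJ)/def2-SVP in the gas phase turned out 5.9 kcal/mol too high.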